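`C[S:4]Cc1c(F)c(F)c(F)c(F)c1F.C=C[CH2:6][Cl:9]`

Sulfur S4 carries a methyl group and a methylene group, and that methylene joins it to a benzene ring bearing five fluorine atoms. C6 is a methylene carbon with Cl9 on one side and a vinyl group on the other. The reaction as drawn is `C[S:4]Cc1c(F)c(F)c(F)c(F)c1F.C=C[CH2:6][Cl:9]>>C=C[CH2:6][S@@+:4](C)Cc1c(F)c(F)c(F)c(F)c1F.[Cl-:9]`. Two neutral molecules stand on the left; on the right stand a cation with a formal positive charge on S4 and a free chloride ion. S4-C6 is the new bond, and C6-Cl9 breaks in the same step.

As drawn, from left to right, this step is a bimolecular alkylation of a sulfide by an alkyl halide to a sulfonium salt.

From the structures alone, sulfur should be a soft, polarizable nucleophile suited to attack at a saturated carbon. The forecaster reasoned that the fluorinated ring would lower the electron density on S4. It thought that this would make S4 a weaker nucleophile than the sulfur of a simple dialkyl sulfide. The neighbouring double bond was expected to lower the barrier relative to a plain primary alkyl chloride. Chloride was thought to be a reasonable leaving group. For the energy of the whole step, the forecaster argued that charge separation from neutral partners should cost energy. The forecaster assumed that the continuum would solvate the ionic products well. It reasoned that the new carbon-sulfur bond would be weaker than the broken carbon-chlorine bond. The forecaster concluded that the products should lie above the separated reactants.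

What follows is electronic energy at ωB97M-V/def2-TZVP on geometries from B3LYP-D3(BJ)/ma-def2-SVP (with p functions on hydrogen) in a conductor-like polarizable continuum model of acetonitrile wherever nothing else is named, with each barrier counted from the separated molecules; the geometries were optimised in that medium too.

The calculation places the saddle point at a 19.6 kcal/mol barrier in electronic energy above the separated molecules at ωB97M-V/def2-TZVP//B3LYP-D3(BJ)/ma-def2-SVP (with p functions on hydrogen) in a conductor-like polarizable continuum model of acetonitrile. The blind forecast of 22.0 kcal/mol for the barrier in electronic energy above the separated molecules at ωB97M-V/def2-TZVP//B3LYP-D3(BJ)/ma-def2-SVP (with p functions on hydrogen) in a conductor-like polarizable continuum model of acetonitrile came out 2.4 kcal/mol too high.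

That figure is one of several that describe the same saddle point. Zero-point energy is the vibrational energy that a molecule keeps even in its lowest vibrational state. Including it yields a 19.9 kcal/mol barrier in electronic energy with zero-point energy above the separated molecules at ωB97M-V/def2-TZVP//B3LYP-D3(BJ)/ma-def2-SVP (with p functions on hydrogen) in a conductor-like polarizable continuum model of acetonitrile. Going from electronic energy to electronic energy with zero-point energy at B3LYP-D3(BJ)/ma-def2-SVP (with p functions on hydrogen) in a conductor-like polarizable continuum model of acetonitrile moves the barrier, counted from the separated molecules, by 0.3 kcal/mol, which counts as about the same. Enthalpy is the next kind, with a 20.1 kcal/mol barrier in enthalpy above the separated molecules at ωB97M-V/def2-TZVP//B3LYP-D3(BJ)/ma-def2-SVP (with p functions on hydrogen) in a conductor-like polarizable continuum model of acetonitrile. Free energy comes after it, and its harmonic form yields a 31.6 kcal/mol barrier in free energy (harmonic, 1 atm) above the separated molecules at ωB97M-V/def2-TZVP//B3LYP-D3(BJ)/ma-def2-SVP (with p functions on hydrogen) in a conductor-like polarizable continuum model of acetonitrile. Going from electronic energy to free energy (harmonic, 1 atm) at B3LYP-D3(BJ)/ma-def2-SVP (with p functions on hydrogen) in a conductor-like polarizable continuum model of acetonitrile raises the barrier, counted from the separated molecules, by 12.0 kcal/mol. A change of standard state gives a 29.7 kcal/mol barrier in free energy (harmonic, 1 M) above the separated molecules at ωB97M-V/def2-TZVP//B3LYP-D3(BJ)/ma-def2-SVP (with p functions on hydrogen) in a conductor-like polarizable continuum model of acetonitrile. The treatment of the low modes is the remaining choice, and it gives a 32.9 kcal/mol barrier in free energy (low modes after Grimme, 1 atm) above the separated molecules at ωB97M-V/def2-TZVP//B3LYP-D3(BJ)/ma-def2-SVP (with p functions on hydrogen) in a conductor-like polarizable continuum model of acetonitrile. With the standard state changed as well, the calculation has a 31.0 kcal/mol barrier in free energy (low modes after Grimme, 1 M) above the separated molecules at ωB97M-V/def2-TZVP//B3LYP-D3(BJ)/ma-def2-SVP (with p functions on hydrogen) in a conductor-like polarizable continuum model of acetonitrile.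

The other thing to vary is the method, and the comparison returns to the bare electronic energy. With the saddle point and the minima on both sides kept as optimised at B3LYP-D3(BJ)/ma-def2-SVP (with p functions on hydrogen), the barrier in electronic energy above the separated molecules in a conductor-like polarizable continuum model of acetonitrile comes to 8.3 kcal/mol at B3LYP-D3(BJ)/ma-def2-SVP (with p functions on hydrogen), 11.6 kcal/mol at B3LYP-D3(BJ)/def2-TZVP, 16.5 kcal/mol at PBE0-D3(BJ)/def2-TZVP and 19.6 kcal/mol at ωB97M-V/def2-TZVP.

The step leads on to the products. The path has a -1.3 kcal/mol reaction energy in electronic energy between the minima at the two ends of the path at ωB97M-V/def2-TZVP//B3LYP-D3(BJ)/ma-def2-SVP (with p functions on hydrogen) in a conductor-like polarizable continuum model of acetonitrile. The same two minima give a -3.8 kcal/mol reaction energy in electronic energy between the minima at the two ends of the path at B3LYP-D3(BJ)/ma-def2-SVP (with p functions on hydrogen) in a conductor-like polarizable continuum model of acetonitrile. Separation gives a 3.1 kcal/mol reaction energy in electronic energy between the separate, relaxed molecules of the two sides at ωB97M-V/def2-TZVP//B3LYP-D3(BJ)/ma-def2-SVP (with p functions on hydrogen) in a conductor-like polarizable continuum model of acetonitrile. The blind forecast of 5.0 kcal/mol for the reaction energy in electronic energy between the separate, relaxed molecules of the two sides at ωB97M-V/def2-TZVP//B3LYP-D3(BJ)/ma-def2-SVP (with p functions on hydrogen) in a conductor-like polarizable continuum model of acetonitrile came out 1.9 kcal/mol too high, which counts as a hit.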